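`N[C:3](=[CH2:5])[C:2]1(N)C[CH:7]1[CH3:1]`

Notes to self on this one. C2 and C3 each carry an amino group, C2 and C7 sit in a three-membered ring whose third member is an unlabelled methylene, C7 carries one hydrogen and the methyl carbon C1, and C3 carries the methylene end C5 by a double bond: `N[C:3](=[CH2:5])[C:2]1(N)C[CH:7]1[CH3:1]>>N/[C:3]([CH3:5])=[C:2](/N)C[CH:7]=[CH2:1]`. The class of this step gathers steps that start from one molecule, drawn from two public data sets and recomputed alike, in each of which, as here, a carbon-hydrogen bond forms, a carbon-carbon bond breaks, a carbon-hydrogen bond breaks, two carbon-carbon single bonds become double bonds and a carbon-carbon double bond becomes a single bond. For the class it counts which bonds change and which of them share an atom, nothing else in the molecule; no member has more than 10 non-hydrogen atoms.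

The reactant is a cyclopropane. Its ring atom C2 bears the amino nitrogen and the aminovinyl arm that ends in C5, and the methyl group on the ring atom C7 holds the hydrogen H1. That hydrogen passes from C1 to C5: C1-H1 breaks and C5-H1 forms. In the same step C2-C7 breaks, which opens the three-membered ring. C7-C1 rises to a double bond, C2-C3 rises to a double bond, and C5-C3 drops to a single bond. At the saddle point the reacting atoms H1, C1, C7, C2, C3 and C5 form a ring of six atoms. The product is an open chain, with a methyl group at C5 on C3, a vinyl group made of C7 and C1 on the former ring methylene, and the amino groups trans across the double bond between C2 and C3 as drawn.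

The geometries come from B3LYP-D3(BJ)/def2-SVP; the barriers, electronic energies in the gas phase, count from the minimum at the reactant end of the path. This step's barrier is 47.5 kcal/mol at B3LYP-D3(BJ)/def2-SVP and 55.5 kcal/mol at ωB97M-V/def2-TZVP: it moves by +8.0 kcal/mol. Its class, 50 steps computed alike, has a median of +6.9 kcal/mol for that change, with eight of ten from +5.2 kcal/mol to +10.1 kcal/mol: this step lies inside that span. An estimate for a next step of the class computed alike: its barrier at B3LYP-D3(BJ)/def2-SVP and the class's median on top, 3.2 kcal/mol either way, for the barrier at ωB97M-V/def2-TZVP; eight of ten or more of the counted steps bear that out. With nothing added this step's barriers at B3LYP-D3(BJ)/def2-SVP and at ωB97M-V/def2-TZVP lie 8.0 kcal/mol apart; adding the median gives 54.4 kcal/mol and leaves 1.1 kcal/mol: within the allowance. This step is one of the 50 steps counted.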